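Which bonds change in this step, and between which atoms?

Start with the ring of reacting atoms at the saddle point, and read it from the reaction as drawn: `C[C:1](=[CH2:4])[CH:6]=[O:5].C1C[CH:2]=[CH:9]O1>>C[C:1]1=[CH:6][O:5][C@@H:2]2CCO[C@@H:9]2[CH2:4]1`.

The step drawn here, read from left to right, is a hetero-Diels-Alder reaction of a heterodiene with an alkene.

The ring has six atoms, C4, C1, C6, O5, C2 and C9, and the transition state is exo. The heterodiene `[CH2:4]=[C:1](C)[CH:6]=[O:5]` is an unsaturated aldehyde: O5 is double-bonded to C6, which bears one hydrogen and is joined to C1; C1 bears a methyl group and is double-bonded to C4, a methylene end. The alkene `[CH:2]1=[CH:9]OCC1` is a five-membered ring holding one oxygen, with the double bond C9-C2 inside it: C9 is bonded to the ring oxygen, C2 to a ring methylene, and each bears one hydrogen. C4-C9 forms and O5-C2 forms. C1-C6 rises to a double bond, while C4-C1, C6-O5 and C9-C2 each drops to a single bond. The product `C[C:1]1=[CH:6][O:5][C@@H:2]2CCO[C@@H:9]2[CH2:4]1` has a new six-membered ring holding O5, fused to the five-membered ring along C2-C9; C2 now bears O5, and C9 bears C4.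

The two barriers are taken from the separated molecules; one level serves throughout, B3LYP-D3(BJ)/def2-SVP in the gas phase, for geometries and harmonic frequencies too; in this class two molecules meet at the saddle point. To the electronic barrier is added the change in zero-point energy, the energy that a molecule's vibrations keep even at absolute zero. The electronic barrier of this step, 21.3 kcal/mol, becomes 22.7 kcal/mol with zero-point energy: the correction amounts to +1.4 kcal/mol. The class is counted over 153 steps: their median correction is +1.7 kcal/mol, and four in five of them fall between +1.4 kcal/mol and +2.0 kcal/mol; the step told here lies at the lower end of that range. To estimate a further step of this class, add 1.7 kcal/mol to its electronic barrier and expect to be within 0.3 kcal/mol, as for at least four in five counted steps. For this step the sum is 23.0 kcal/mol, the computed barrier 22.7 kcal/mol: a gap of 0.3 kcal/mol, inside the margin. On the same geometries the more reliable ωB97M-V/def2-TZVP gives this step an electronic barrier of 28.8 kcal/mol.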